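Which bonds have to be made and broken in `[CH:3]#[N+:5][CH2-:7].CC[C:9](C(F)F)=[O:2]>>CC[C@:9]1(C(F)F)[CH:3]=[N:5][CH2:7][O:2]1`, and how far is the reaction energy of this step corrected? The step drawn here, read from left to right, is a 1,3-dipolar cycloaddition of a nitrile ylide to a carbonyl group. C3-C9 forms and C7-O2 forms, each between the two molecules, and C9-O2 drops to a single bond. No pair of atoms bonded on the left side ends up unbonded on the right. The carbon-nitrogen triple bond at C3 stands as a carbon-nitrogen double bond on the product side. On the left stands the nitrile ylide `[CH:3]#[N+:5][CH2-:7]`, with a formal positive charge on N5 and a formal negative charge on C7. C3 carries one hydrogen and C7 carries two. Its partner `CC[C:9](C(F)F)=[O:2]` is a ketone with C9 as the carbonyl carbon and O2 as the carbonyl oxygen. C9 bears an ethyl group and a difluoromethyl group. On the right stands `CC[C@:9]1(C(F)F)[CH:3]=[N:5][CH2:7][O:2]1`, one molecule with no formal charges. Its ring has five members, one oxygen and one nitrogen among them. Around the ring the atoms run C9, C3, N5, C7, O2, and O2 is bonded back to C9. C9 gains C3 as a fourth neighbour and is a stereocentre, drawn in one configuration. C7 ends as a ring methylene between N5 and O2. Both reaction energies are differences between the separate, relaxed molecules of the two sides, product side less reactant side; the geometries, the harmonic frequencies and the energies all come from one level, B3LYP-D3(BJ)/def2-SVP in the gas phase; throughout this class two molecules become one. In electronic energy the reaction energy is -56.2 kcal/mol, with zero-point energy -50.0 kcal/mol: this step's correction comes to +6.2 kcal/mol. Zero-point energy is what vibrations hold even at absolute zero; two molecules end as one, so free motion has turned into further vibrations, and the product side holds more zero-point energy. Over all 22,029 computed steps in which two molecules become one, whatever their class, none larger than 28 non-hydrogen atoms, the median correction is +4.5 kcal/mol, four in five from +3.4 kcal/mol to +5.6 kcal/mol; so a step of no known class is estimated by its electronic reaction energy plus 4.5 kcal/mol, with 1.1 kcal/mol as the margin. That margin comes from the classes counted, most of them cycloadditions, and holds less often outside them. For the 51 steps counted in this class alone the correction has a median of +6.0 kcal/mol and spans +5.6 kcal/mol to +6.6 kcal/mol in four cases of five; the step told here stands inside that range. For a further step of the class: add 6.0 kcal/mol to its electronic reaction energy to obtain the one with zero-point energy; margin 0.6 kcal/mol, that range's farthest reach from its median; a margin here is on the correction alone, not on the reaction energy's own accuracy. Here the rule by the count of molecules yields -51.7 kcal/mol and the calculation -50.0 kcal/mol: a gap of 1.7 kcal/mol, outside that rule's margin of 1.1 kcal/mol. By the class's median, -56.2 kcal/mol plus 6.0 kcal/mol, the estimate for this step is -50.2 kcal/mol: a gap of 0.2 kcal/mol to the computed -50.0 kcal/mol, inside the class's margin of 0.6 kcal/mol; of the two the class's rule lands nearer.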